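In `O=[C:3]=[C:5](F)F.CO[C:9]#[CH:1]>>CO[C:9]1=[CH:1][C:5](F)(F)[C:3]1=O`, two fluorine atoms sit on C5 and a carbonyl oxygen on the neighbouring C3, while a methoxy group sits on C9 and a hydrogen on C1. The step drawn here, read from left to right, is a [2+2] cycloaddition of a ketene with an alkyne to a cyclobutenone. The left side holds two molecules: the ketene `O=[C:3]=[C:5](F)F`, difluoroketene, a chain of oxygen, C3 and C5 joined by two double bonds, and the alkyne `[CH:1]#[C:9]OC`, methoxyacetylene, whose C9 and C1 are joined by a triple bond. The right side holds one molecule, the cyclobutenone `CO[C:9]1=[CH:1][C:5](F)(F)[C:3]1=O`, with four carbon atoms in its ring. Two bonds are new on that side: C5-C1 joins the fluorinated carbon to the hydrogen-bearing alkyne carbon, and C3-C9 joins the carbonyl carbon to the methoxy-bearing alkyne carbon. No bond between the labelled atoms is gone outright: C5-C3 drops to a single bond, and C9-C1, triple in the alkyne, is a double bond in the product.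

By reaction energy is meant the difference between the separate, relaxed molecules of the two sides; all energies are electronic energies in the gas phase; the two levels differ in how the energy is computed, not in the structures: the geometries are those of B3LYP-D3(BJ)/def2-SVP. For this step the calculation gives a reaction energy of -84.2 kcal/mol at B3LYP-D3(BJ)/def2-SVP and of -84.4 kcal/mol at ωB97M-V/def2-TZVP: the reaction energy shifts by -0.2 kcal/mol. Among the 108 steps counted for this class, the median shift is +2.4 kcal/mol and eight of ten fall between +0.3 kcal/mol and +3.7 kcal/mol; among those counted, this step lies under that span. On a further step of the class, the class's rule gives that step's reaction energy at ωB97M-V/def2-TZVP as the one at B3LYP-D3(BJ)/def2-SVP plus 2.4 kcal/mol, with a margin of 2.1 kcal/mol, that span's farthest reach from its median; such a margin covers the move from one level to the other and says nothing of the error left at the second; in this class the margin exceeds half of the median shift (2.1 kcal/mol against 2.4 kcal/mol): eight of ten counted steps shift the same way, by anything from +0.3 kcal/mol to +3.7 kcal/mol, so the rule gives the direction rather than the size. This step by the rule: -84.2 kcal/mol plus 2.4 kcal/mol comes to -81.8 kcal/mol, against -84.4 kcal/mol at ωB97M-V/def2-TZVP, 2.6 kcal/mol away, outside the margin; without the median shift the two values lie 0.2 kcal/mol apart: on this step the rule widens the gap.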